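At the reactant end of the path, every bond still stands as drawn on the left of this scheme: `C/[N+:9]([CH2-:1])=[CH:4]/[C:8](C)=O.C[C:2]([N+](=O)[O-])=[CH2:6]>>C[N:9]1[CH2:1][CH2:6][C@@:2](C)([N+](=O)[O-])[C@@H:4]1[C:8](C)=O`. The step drawn here, read from left to right, is a 1,3-dipolar cycloaddition of an azomethine ylide to an alkene.

The ylide `[CH2-:1]/[N+:9](C)=[CH:4]\[C:8](C)=O` is a chain of three atoms, C1, N9 and C4. C1 is a methylene end with a formal negative charge; N9 carries a formal positive charge and a methyl group and is double-bonded to C4; C4 bears one hydrogen and an acetyl group, whose carbonyl carbon is C8. The alkene `[CH2:6]=[C:2](C)[N+](=O)[O-]` has a methylene end, C6, double-bonded to C2, and C2 bears a methyl group and a nitro group. Four atoms take part in the new connections: C1 and C4 at the ends of the ylide, C2 and C6 at the ends of the alkene. The product `C[C:8](=O)[C@@H:4]1[N:9](C)[CH2:1][CH2:6][C@@:2]1(C)[N+](=O)[O-]` shows the pairing: C1-C6 forms and C4-C2 forms, so the methylene ends of the two molecules are joined, and C4 with its acetyl group is joined to C2 with its methyl and nitro groups. C2-C6 drops to a single bond, and N9 ends with three single bonds, to C1, C4 and its methyl group. The ring so made has five members, four carbons and one nitrogen. The product as drawn has two stereocentres, C2 and C4. The transition state of this path is endo, with nitro as the reference group, and in it the acetyl carbonyl group is s-cis to the reacting C4-N9 double bond.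

For the profile along the path, unless the sentence names something else, read every energy as electronic energy at B3LYP-D3(BJ)/def2-SVP in the gas phase and every barrier as measured from the complex of the two partners. For the bonds, bond orders are Wiberg bond orders in the IAO basis. The atom pairs to look at here are C4 with C2 and C1 with C6. 25% into the stretch of the path in which the bonds change, the electronic energy at B3LYP-D3(BJ)/def2-SVP in the gas phase stands at 3.6 kcal/mol above the complex of the two partners; C4-C2 is 2.83 Å long (bond order 0.10), C1-C6 is 2.28 Å long (0.29). Where does the transition state lie? The transition state is reached at 28% of the stretch of the path in which the bonds change. Is that early or late? Early or late is judged here by the bond orders: on average the two forming bonds have come 23% of their way at the transition state (early under 40%, late over 60%), which makes it early; the place on the way, in per cent of the stretch, is a second measure. How high is the barrier? The calculation gives a 3.6 kcal/mol barrier at B3LYP-D3(BJ)/def2-SVP in the gas phase, in electronic energy, above the complex of the two partners. Beside it stands a 7.2 kcal/mol barrier at ωB97M-V/def2-TZVP//B3LYP-D3(BJ)/def2-SVP in the gas phase, in electronic energy, above the complex of the two partners.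

Do C1-C6 and C4-C2 change together or one after the other? Along the path C1-C6 changes before C4-C2. C1-C6 reaches half of its change at 35% of the stretch of the path in which the bonds change, and C4-C2 reaches half of its change at 75% of that stretch. Which of the two bonds has come further at the transition state? At the transition state, C4-C2 is less advanced than C1-C6. The path runs in two stages through a single transition state, with no minimum between them.

Beyond the transition state, the same pairs of atoms, C4 with C2 and C1 with C6, are read once more. 51% into the stretch of the path in which the bonds change, the electronic energy at B3LYP-D3(BJ)/def2-SVP in the gas phase stands at 5.8 kcal/mol below the complex of the two partners; C4-C2 is 2.64 Å long (bond order 0.23), C1-C6 is 1.71 Å long (0.83). The point at 51% of that stretch is not the path's end: its energy stands 27.1 kcal/mol above the minimum at the product end of the path. The whole step has a reaction energy of -32.9 kcal/mol at B3LYP-D3(BJ)/def2-SVP in the gas phase, in electronic energy, between the minima at the two ends of the path. For steps of this kind the more reliable ωB97M-V/def2-TZVP puts the reaction energy about 9 kcal/mol lower than B3LYP-D3(BJ)/def2-SVP does, which would make it about -42 kcal/mol for this step.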